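`C[C:3](=[O:8])[C:6](c1ccco1)=[C:9]=[O:5].[CH:10]#[CH:4]>>C[c:3]1[o:8][cH:10][cH:4][c:9](=[O:5])[c:6]1-c1ccco1`

`CCC[C:6](=[C:9]=[O:5])[C:3](C)=[O:8].[CH:10]#[CH:4]>>CCC[c:6]1[c:9](=[O:5])[cH:4][cH:10][o:8][c:3]1C`

The two reactions drawn here belong to one class: read from left to right, each is a [4+2] cycloaddition of an alpha-oxoketene with an alkyne to a 4H-pyran-4-one.

One group separates the two structures: the 2-furyl member carries a furan ring on C6, joined through the ring carbon next to the furan oxygen, and the propyl member carries a straight propyl chain on that same atom. The rest of the drawing is common to both. The partner with the varied group is a ketene, with C9 double-bonded to O5 and to C6, and C6 also bears an acetyl group, in which C3 holds a methyl group and the ketone oxygen O8. The other partner is plain acetylene, with C10 triple-bonded to C4. Two bonds form: O8-C10 and C9-C4. No bond breaks outright. O8-C3 drops to a single bond, C3-C6 rises to a double bond, C6-C9 drops to a single bond, and C10-C4 goes from triple to double. The varied group sits on C6, which takes part in neither new bond and stands directly next to C9, one end of the new C9-C4 bond. Each product has a six-membered ring holding one oxygen. Around that ring run O8, C10, C4, C9, C6 and C3, with O5 as a ketone oxygen on C9, the methyl group on C3 and the varied group on C6.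

The zero of both barriers is the separated molecules; all barriers here are electronic energies from one level, B3LYP-D3(BJ)/def2-SVP; no lower barrier is named where the two lie within 1.0 kcal/mol; the energies in both media rest on the geometries optimised in the gas phase. The 2-furyl member comes to a barrier of 17.5 kcal/mol in the gas phase, the propyl member to one of 18.2 kcal/mol, a gap of 0.7 kcal/mol: too close to call. In a conductor-like polarizable continuum model of toluene the calculation gives 18.6 kcal/mol for the 2-furyl member and 19.7 kcal/mol for the propyl member; the gap is 1.1 kcal/mol, and the lower barrier is the 2-furyl member's. The change from the gas phase to the conductor-like model of toluene moves the 2-furyl member's barrier by +1.1 kcal/mol and the propyl member's by +1.5 kcal/mol; the gap between the two, counted as the propyl member's barrier less the 2-furyl member's, changes from +0.7 kcal/mol to +1.1 kcal/mol, by 0.4 kcal/mol. Taking the counted pairs of the class together, 301 pairs of 218 reactions, 1.4 kcal/mol is the median size of a barrier's move and 0.2 kcal/mol that of a gap's; eight of ten gaps move by 0.4 kcal/mol or less; where the gap is called in the gas phase, in 196 pairs, the order holds in the conductor-like model of toluene in 181, turns in none and is too close to call in 15; the class's count takes in this pair too. With a further pair of the class in view, the gap in the gas phase carries over to the conductor-like model of toluene as it is, within 0.4 kcal/mol in eight cases of ten; the barriers themselves move at least twice as far: 1.4 kcal/mol in the median against 0.2 kcal/mol; the 0.4 kcal/mol comes from the spread of the gaps' moves and says nothing of the error of the continuum model. With 0.4 kcal/mol, the move of this pair's gap lies within the allowance of 0.4 kcal/mol; and an order that cannot be called in the gas phase is called in the conductor-like model of toluene: the lower barrier is the 2-furyl member's.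

How often such an estimate holds was counted on some computed cases of the class; for further cases it may hold less often.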